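Start with the groups on the reacting atoms in `N[C:4](=[O:2])/[C:8](O)=[CH:7]/O>>N[C:4]1=[C:8](O)[CH:7](O)[O:2]1`: you see C4 as a carbonyl carbon carrying an amino group and double-bonded to O2, C8 carrying a hydroxyl group, and C7 carrying a hydroxyl group and one hydrogen. The class of this step gathers steps that start from one molecule, drawn from a public data set and recomputed alike, in each of which, as here, a carbon-oxygen bond forms, a carbon-carbon single bond becomes a double bond, a carbon-carbon double bond becomes a single bond and a carbon-oxygen double bond becomes a single bond. Of a structure only the changing bonds, and which of them have an atom in common, decide on membership; 9 non-hydrogen atoms is the largest member's size. What is the reactant, then? It is an amide with a two-carbon enediol unit on its carbonyl carbon: C4 is joined to C8, and C8 is double-bonded to C7. Which atoms are joined anew? O2 and C7, unbonded in the reactant: C7-O2 forms, the one new bond. What happens along the rest of the chain? C8-C7 drops to a single bond, C4-C8 rises to a double bond, and C4-O2 drops to a single bond. Does any bond break outright? None does: these three are changes of order. At the saddle point the reacting atoms form a ring of four atoms. What is new in the product? You now have a four-membered ring of O2, C4, C8 and C7, with its one double bond between C4 and C8; C4 bears the amino group, C8 its hydroxyl group, and C7 a hydroxyl group, a hydrogen and the ring oxygen O2. Both barriers are electronic energies in the gas phase, counted from the minimum at the reactant end of the path, on geometries from B3LYP-D3(BJ)/def2-SVP. From B3LYP-D3(BJ)/def2-SVP to ωB97M-V/def2-TZVP this step's barrier goes from 53.7 kcal/mol to 51.8 kcal/mol: by -1.9 kcal/mol. Over 123 steps of the class, computed alike, that change has a median of -2.1 kcal/mol; its middle eight tenths run from -4.3 kcal/mol to -0.6 kcal/mol: this step lies inside that span. A median move of -2.1 kcal/mol is less than the scatter around it: the allowance counts for more than the median; for a next step of this class computed alike, add the class's median to its barrier at B3LYP-D3(BJ)/def2-SVP and allow 2.2 kcal/mol either way for the barrier at ωB97M-V/def2-TZVP: the sum lay that near in eight of ten or more of the steps counted. If nothing is added, this step's barrier at B3LYP-D3(BJ)/def2-SVP is 1.9 kcal/mol off the one at ωB97M-V/def2-TZVP; the class's median added gives a sum of 51.6 kcal/mol, 0.2 kcal/mol away: within the allowance. This step belongs to the 123 steps counted.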